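Read off the drawing, `O=C1CC/[N+:5](=[CH:2]\c2ccc(F)cc2)[N-:3]1.[CH2:8]=[O:1]>>O=C1CC[N:5]2[C@H:2](c3ccc(F)cc3)[O:1][CH2:8][N:3]12` places a fluorophenyl ring on C2 and a carbonyl group next to N3. Here partner A is `O=C1CC/[N+:5](=[CH:2]\c2ccc(F)cc2)[N-:3]1`, which bears C2, N3 and N5, and partner B is `[CH2:8]=[O:1]`, which bears O1 and C8. C2 stands doubly bonded to the formally positive N5, N3 holds the formal negative charge, and C8 carries two hydrogens beside its double bond to O1. Partner A is built on a five-membered ring, and the carbonyl group belongs to that ring.

As drawn, from left to right, this step is a 1,3-dipolar cycloaddition of an azomethine imine to a carbonyl group.

From the drawing, two bonds have to form: C2-O1 forms and N3-C8 forms. In the same step, C2-N5 drops to a single bond and O1-C8 drops to a single bond. The product holds a second five-membered ring, fused to the first. How long are the two new contacts at the saddle point, and what kind of path leads there? The optimised saddle point has C2-O1 at 2.08 Å and N3-C8 at 1.85 Å at the transition state, with a single imaginary frequency of 359i cm-1. The path runs in one stage.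

For what follows, charges are IAO charges and bond orders are Wiberg bond orders in the IAO basis, at B3LYP-D3(BJ)/def2-SVP. How far has each forming bond come? At that point the bond order of N3-C8 at the transition state, 0.54, is larger than that of C2-O1, 0.30, and C2-O1 has covered 29% of the way to its product bond order at the transition state, while N3-C8 has covered 52% of the way to its product bond order. On the drawn double bonds between the reacting atoms, the saddle point shows a C2-N5 bond order of 1.44 and an O1-C8 bond order of 1.41. Where does this structure lie between reactant and product? On average the two forming bonds stand at 41% of their change in bond order, and this is a central transition state.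

Which partner gives electrons? Partner A has given up 0.23 e of charge at the transition state, and partner B has taken up 0.23 e of charge at the transition state. Among the frontier orbitals, the gap from the HOMO of partner B to the LUMO of partner A at B3LYP-D3(BJ)/def2-SVP, 5.1 eV, is larger than the gap from the HOMO of partner A to the LUMO of partner B at B3LYP-D3(BJ)/def2-SVP, 4.5 eV. What does it cost to bend each partner into shape? Energies come next, and here the level is ωB97M-V/def2-TZVP//B3LYP-D3(BJ)/def2-SVP in the gas phase, energies are told in electronic energy and a barrier is measured from the separated molecules, save where something else is named. The electronic distortion energy of partner B at B3LYP-D3(BJ)/def2-SVP in the gas phase, 12.9 kcal/mol, is smaller than that of partner A, 15.9 kcal/mol. The same structure carries an electronic interaction energy of -30.1 kcal/mol between the two distorted partners at the transition state at B3LYP-D3(BJ)/def2-SVP in the gas phase.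

How high is the barrier? The calculation gives a barrier that comes to -2.5 kcal/mol in electronic energy above the separated molecules at ωB97M-V/def2-TZVP//B3LYP-D3(BJ)/def2-SVP in the gas phase. Beside it stands a barrier that comes to 7.2 kcal/mol in electronic energy above the complex of the two partners at ωB97M-V/def2-TZVP//B3LYP-D3(BJ)/def2-SVP in the gas phase. The minus sign means that the saddle point lies below the separated molecules, which first bind to a complex 9.7 kcal/mol below them. Where does the step end? The calculation assigns the step a -35.1 kcal/mol reaction energy in electronic energy between the separate, relaxed molecules of the two sides at ωB97M-V/def2-TZVP//B3LYP-D3(BJ)/def2-SVP in the gas phase.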